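In `CO/[CH:2]=[CH:8]/[CH2:9][B:7](Cl)Cl>>CO[C@@H:2]([CH:8]=[CH2:9])[B:7](Cl)Cl`, B7-C2 forms and B7-C9 breaks. The starting molecule is built on a chain of three carbons, C9, C8 and C2, with the double bond between C8 and C2. C9 is a methylene carbon and carries B7, a boron atom with two chlorine atoms on it. C2, at the far end of the chain, carries one hydrogen and a methoxy group, and that group and C9 are drawn on opposite sides of the double bond. C8 carries one hydrogen. In the same step, C8-C2 drops to a single bond and C9-C8 rises to a double bond. What is new in the product is a vinyl group made of C8 and C9, ending in a methylene carbon, and a stereocentre at C2, which now bears four different groups: the boron atom, the methoxy group, a hydrogen and the vinyl group. A card (a summary in numbers, counted over reactions of one class) of this reaction's class rests on 32 reactions that we have computed ourselves; each is, as drawn, a 1,3-borotropic shift of an allylboron compound; without exception they start from an allyldichloroborane with an (E) group on the far end carbon of the allyl part. The setting: electronic energy, ωB97M-V/def2-TZVP//B3LYP-D3(BJ)/def2-SVP, the gas phase; a barrier is measured from the minimum at the reactant end of the path. The barriers on the card centre on a median of 22.5 kcal/mol and, for eight of ten, stay between 21.0 kcal/mol and 25.6 kcal/mol. With each member left out in turn, the median of the others misses its barrier by 1.3 kcal/mol on the mean and comes within two kcal/mol for 84% of them. For this reaction, left out of the count, the card says 22.5 kcal/mol. The calculation on this reaction itself puts the barrier at 30.9 kcal/mol. This barrier lies over the upper end of the span in which eight of ten of the card's barriers lie. At 8.4 kcal/mol too low, the estimate's miss is larger than the card's mean error of 1.3 kcal/mol. At the saddle point, eight of ten of the card's reactions show B7-C2 at 1.73 Å to 1.77 Å; estimate 1.76 Å, calculation 1.71 Å; eight of ten of the card's reactions show B7-C9 at 1.85 Å to 1.92 Å; estimate 1.89 Å, calculation 1.98 Å.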